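Two bonds have to be made in `Clc1ccc([C:9]#[N+:2][S-:7])cc1.CO[C:4]#[C:3]C>>CO[c:4]1[c:9](-c2ccc(Cl)cc2)[n:2][s:7][c:3]1C`: C9-C4 and S7-C3, and as drawn none has to be broken. C9 carries the chlorophenyl ring and is bonded to N2, and S7 stands at the other end of that three-atom unit. The alkyne offers C4, which bears the methoxy group, and C3, which bears the methyl group. The drawn product holds a five-membered ring.

As drawn, from left to right, this step is a 1,3-dipolar cycloaddition of a nitrile sulfide to an alkyne.

What we want on the board is one number for the climb to the saddle point. How high is it? Which kind of energy are we quoting, and does the figure stay put when we change that kind, or the level, or the medium?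

We need a convention before we write anything down: unless something else is named, an energy here is an electronic energy at ωB97M-V/def2-TZVP on geometries from B3LYP-D3(BJ)/def2-SVP in the gas phase, and a barrier is counted from the separated molecules. Our starting entry for this saddle point is a barrier in electronic energy above the separated molecules at ωB97M-V/def2-TZVP//B3LYP-D3(BJ)/def2-SVP in the gas phase that comes to 13.4 kcal/mol.

Now we walk along the kinds of energy, one rung at a time, with the same saddle point throughout. The first rung holds a barrier in electronic energy with zero-point energy above the separated molecules at ωB97M-V/def2-TZVP//B3LYP-D3(BJ)/def2-SVP in the gas phase that comes to 14.1 kcal/mol. The second rung holds a barrier in enthalpy above the separated molecules at ωB97M-V/def2-TZVP//B3LYP-D3(BJ)/def2-SVP in the gas phase that comes to 13.7 kcal/mol. Then comes a barrier in free energy (harmonic, 1 atm) above the separated molecules at ωB97M-V/def2-TZVP//B3LYP-D3(BJ)/def2-SVP in the gas phase that comes to 27.1 kcal/mol.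

The treatment of low modes after Grimme gives each vibration an entropy between that of a harmonic oscillator and that of a free rotor, the softer the vibration the closer to the rotor, and it leaves zero-point energy and enthalpy harmonic. With that treatment we write a barrier in free energy (low modes after Grimme, 1 atm) above the separated molecules at ωB97M-V/def2-TZVP//B3LYP-D3(BJ)/def2-SVP in the gas phase that comes to 27.5 kcal/mol. The standard state is the remaining rung, and the harmonic treatment brings a barrier in free energy (harmonic, 1 M) above the separated molecules at ωB97M-V/def2-TZVP//B3LYP-D3(BJ)/def2-SVP in the gas phase that comes to 25.3 kcal/mol. The treatment of low modes brings a barrier in free energy (low modes after Grimme, 1 M) above the separated molecules at ωB97M-V/def2-TZVP//B3LYP-D3(BJ)/def2-SVP in the gas phase that comes to 25.6 kcal/mol.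

Next we go back to bare electronic energy and keep the geometries while we swap the method. With the saddle point and the minima on both sides kept as optimised at B3LYP-D3(BJ)/def2-SVP, the barrier in electronic energy above the separated molecules in the gas phase comes to 9.3 kcal/mol at B3LYP-D3(BJ)/def2-SVP, 15.5 kcal/mol at ωB97X-D/6-311+G(d,p), 16.5 kcal/mol at ωB97X-D/def2-TZVP and 13.4 kcal/mol at ωB97M-V/def2-TZVP. We can also write two of those entries as differences. Set against B3LYP-D3(BJ)/def2-SVP, ωB97X-D/6-311+G(d,p)//B3LYP-D3(BJ)/def2-SVP raises the barrier, counted from the separated molecules, by 6.2 kcal/mol, both in electronic energy in the gas phase. In the next row, set against B3LYP-D3(BJ)/def2-SVP, ωB97X-D/def2-TZVP//B3LYP-D3(BJ)/def2-SVP raises the barrier, counted from the separated molecules, by 7.2 kcal/mol, both in electronic energy in the gas phase.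

Last comes the medium, with two continuum models for each of two solvents. Going from the gas phase to a conductor-like polarizable continuum model of acetonitrile at B3LYP-D3(BJ)/def2-SVP, in electronic energy, raises the barrier, counted from the separated molecules, by 3.3 kcal/mol, and going from the gas phase to the SMD (solvation model based on density) continuum model of acetonitrile at B3LYP-D3(BJ)/def2-SVP, in electronic energy, raises the barrier, counted from the separated molecules, by 3.8 kcal/mol. On the next line of the board, going from the gas phase to a conductor-like polarizable continuum model of toluene at B3LYP-D3(BJ)/def2-SVP, in electronic energy, raises the barrier, counted from the separated molecules, by 1.7 kcal/mol, and going from the gas phase to the SMD (solvation model based on density) continuum model of toluene at B3LYP-D3(BJ)/def2-SVP, in electronic energy, raises the barrier, counted from the separated molecules, by 2.8 kcal/mol.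

Where does the step lead? The path closes with a reaction energy of -75.3 kcal/mol in electronic energy between the minima at the two ends of the path at B3LYP-D3(BJ)/def2-SVP in the gas phase. The same path shows a reaction energy of -84.8 kcal/mol in electronic energy between the minima at the two ends of the path at ωB97M-V/def2-TZVP//B3LYP-D3(BJ)/def2-SVP in the gas phase.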